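Which bonds have to be made and broken here? You can read them off the reaction as drawn: `C[S@@:6]([CH2:8][C:3](c1cccc(F)c1)=[CH2:7])=[O:2]>>C[S:6][O:2][CH2:7][C:3](c1cccc(F)c1)=[CH2:8]`. As drawn, from left to right, this step is a [2,3]-sigmatropic rearrangement of an allylic sulfoxide or selenoxide (the Mislow-Evans type).

Start with the left side. What do you have there? A sulfoxide: S6 carries a methyl group, the doubly bonded oxygen O2 and the methylene carbon C8. C8 is bonded to C3, and C3 is the inner carbon of a double bond whose terminal methylene carbon is C7. Around S6 you see three different carbon and oxygen partners, and the drawing gives that sulfur a defined configuration. What else sits on C3? A phenyl ring, with a fluorine meta to the point where the ring joins C3.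

Now the right side. What molecule is that? A sulfenate ester, an open chain that leads from the methyl group through S6 and O2 to C7, and S6 there has two partners and no drawn configuration. What is new, and what is gone? C7-O2 forms, and C8-S6 breaks. Look at the remaining bonds of the drawing as well: C3-C8 rises to a double bond, C7-C3 drops to a single bond, and S6-O2 drops to a single bond.

By reaction energy is meant the difference between the reactant and the product, each at its lowest located minimum; all energies are electronic energies in the gas phase; one set of geometries, optimised at B3LYP-D3(BJ)/def2-SVP, serves both levels. This step's reaction energy is -10.6 kcal/mol at B3LYP-D3(BJ)/def2-SVP and 0.6 kcal/mol at ωB97M-V/def2-TZVP; that is a shift of +11.2 kcal/mol; the reaction energy's sign turns between the two levels. In this class, with 139 steps counted, the median shift is +8.8 kcal/mol and eight of ten fall between +2.1 kcal/mol and +10.7 kcal/mol; among those counted, this step lies over that span. For a further step of this class, add 8.8 kcal/mol to its reaction energy at B3LYP-D3(BJ)/def2-SVP to estimate the one at ωB97M-V/def2-TZVP, give or take 6.7 kcal/mol (how far the span above reaches from its median); such a margin covers the move from one level to the other and says nothing of the error left at the second. For this step the rule yields -10.6 kcal/mol plus 8.8 kcal/mol, that is -1.8 kcal/mol; the calculation at ωB97M-V/def2-TZVP has 0.6 kcal/mol; 2.4 kcal/mol apart, inside the margin; a step beyond the span's end nearer the median can still lie inside the margin, which is the span's longer side.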